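Notes to self on the chlorodiene plus chloroquinone cycloaddition, exo path. What the forecaster could see: the two drawn molecules, the product, the list of bonds that change, and the method. What it could not see: any energy, any length, any bond order from the calculation.

The structures first. Partner A is `[CH2:3]=[CH:6]/[CH:9]=[CH:4]\Cl`, which bears C3, C4, C6 and C9, and partner B is `O=C1C=CC(=O)[C:2](Cl)=[CH:7]1`, which bears C2 and C7. The whole reaction is `Cl/[CH:4]=[CH:9]\[CH:6]=[CH2:3].O=C1C=CC(=O)[CH:7]=[C:2]1Cl>>O=C1C=CC(=O)[C@H:7]2[C@@H:4](Cl)[CH:9]=[CH:6][CH2:3][C@@:2]12Cl`. C3 is the methylene end of the four-carbon chain and C4 is the end that bears chlorine. C2 carries the chlorine of the ring and C7 is its neighbour with a hydrogen. C3-C2 forms and C4-C7 forms, so a new six-membered carbocycle is fused onto the old one. C6-C9 rises to a double bond. C3-C6 drops to a single bond, and C9-C4 and C2-C7 do likewise.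

Now the forecast. The forecaster reasoned that C2 must become a fully substituted carbon next to a carbonyl. It expected the bond from C3 to that carbon to be the longer of the two new bonds at the saddle point, and it expected C4-C7 to be the shorter and more developed one. On the barrier, the forecaster argued that two carbonyl groups and a chlorine should make the ring a strong reaction partner. It thought that the chlorine on C4 would help the chain somewhat, but that its position would make the reactive shape of the chain costly to reach. The barrier was expected to be moderate. The forecaster reasoned that the reaction should release much energy since sigma bonds replace pi bonds, so the saddle point was expected to come early, with both new bonds still long.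

Then the calculation, geometry first. The optimised saddle point has a C3-C2 distance of 2.26 Å at the transition state. On that contact: the forecast of 2.40 Å for C3-C2 came out 0.14 Å too long, which counts as a hit. The other new bond shows a C4-C7 distance of 2.24 Å. The forecast of 2.15 Å for C4-C7 came out 0.09 Å too short, which counts as a hit.

Next question: how far along are the bonds at that point? A convention to keep in mind: charges are IAO charges and bond orders are Wiberg bond orders in the IAO basis, at B3LYP-D3(BJ)/def2-SVP. In bond-order terms, C3-C2 has covered 34% of the way to its product bond order at the transition state, and C4-C7 has covered 38% of the way to its product bond order. As for where the saddle point lies on the path, the blind forecast that the transition state would be early holds: the saddle point is early.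

Energies come at the end of these notes. For all of them, the level is B3LYP-D3(BJ)/def2-TZVP//B3LYP-D3(BJ)/def2-SVP in the gas phase and the energies are given in electronic energy, unless something else is named; a barrier is counted from the separated molecules. The split of the cost between the two molecules is worth writing down: the 26.5 kcal/mol of electronic energy to distort partner A, the 14.0 kcal/mol of electronic energy to distort partner B and the electronic interaction energy of -23.1 kcal/mol between them add up to the barrier of 17.4 kcal/mol in electronic energy above the separated molecules at B3LYP-D3(BJ)/def2-SVP in the gas phase. With the geometry kept, the computed climb is a barrier in electronic energy above the separated molecules at B3LYP-D3(BJ)/def2-TZVP//B3LYP-D3(BJ)/def2-SVP in the gas phase that comes to 22.3 kcal/mol. Concerning this height, the blind forecast of 15.0 kcal/mol for the barrier in electronic energy above the separated molecules at B3LYP-D3(BJ)/def2-TZVP//B3LYP-D3(BJ)/def2-SVP in the gas phase came out 7.3 kcal/mol too low.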